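A forecaster who meets this step sees the structures, the bonds that change, the level of theory and the medium, and sees no energy, length or bond order of the calculation. The reaction as drawn is `C[N-:3][N+:6]#[C:7]C(F)(F)F.CC(=O)OC[C:4]#[C:2]C>>CC(=O)OC[c:4]1[c:7](C(F)(F)F)[n:6][n:3](C)[c:2]1C`. The step drawn here, read from left to right, is a 1,3-dipolar cycloaddition of a nitrile imine to an alkyne. Partner A is `C[N-:3][N+:6]#[C:7]C(F)(F)F`, which bears N3, N6 and C7, and partner B is `C[C:2]#[C:4]COC(C)=O`, which bears C2 and C4.

The labels can be read off directly. In partner A a methyl group stands on N3, which carries the negative formal charge. N6 carries the positive formal charge and is joined by a triple bond to C7, and C7 bears the trifluoromethyl group. In partner B a triple bond joins C4 to C2. C4 bears the acetoxymethyl group, in which a methylene carbon links the alkyne to the ester oxygen, and C2 bears a methyl group. Two bonds form in the drawn reaction, C7-C4 and N3-C2. Each of them joins one end of the three-atom chain of partner A to one end of the alkyne, and the product holds a five-membered ring of N3, N6, C7, C4 and C2. The four substituents stay on the atoms that carry them in the reactants.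

Two questions remain open from the structures alone: how high the barrier is, and what the transition state looks like. The forecaster judged the alkyne to be internal and unactivated, and it reasoned that the trifluoromethyl group would make C7 the electrophilic end of the dipole. From that alkyne and that dipole the forecaster inferred its figure for the barrier. The forecaster expected C7-C4 to be the more advanced of the two forming bonds, and it reasoned that this bond should be the shorter of the two at the transition state. The forecaster argued that two pi bonds would be traded for two sigma bonds and a new ring. The forecaster concluded that a strongly exothermic step with long forming bonds should have an early transition state.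

The energies come next. What follows is electronic energy at ωB97M-V/def2-TZVP on geometries from B3LYP-D3(BJ)/def2-SVP in the gas phase wherever nothing else is named, with each barrier counted from the separated molecules. For the step from end to end the calculation gives a -120.5 kcal/mol reaction energy in electronic energy between the separate, relaxed molecules of the two sides at ωB97M-V/def2-TZVP//B3LYP-D3(BJ)/def2-SVP in the gas phase. The height of the barrier depends on the functional applied to the same structures. With the saddle point and the minima on both sides kept as optimised at B3LYP-D3(BJ)/def2-SVP, the barrier in electronic energy above the separated molecules in the gas phase comes to 3.3 kcal/mol at B3LYP-D3(BJ)/def2-SVP, 10.2 kcal/mol at M06-2X/def2-TZVP, 6.8 kcal/mol at PBE0-D3(BJ)/def2-TZVP, 8.0 kcal/mol at ωB97X-D/6-311+G(d,p) and 8.2 kcal/mol at ωB97M-V/def2-TZVP. The blind forecast of 13.0 kcal/mol for the barrier in electronic energy above the separated molecules at ωB97M-V/def2-TZVP//B3LYP-D3(BJ)/def2-SVP in the gas phase came out 4.8 kcal/mol too high.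

Going from the gas phase to the SMD (solvation model based on density) continuum model of toluene at B3LYP-D3(BJ)/def2-SVP, in electronic energy, raises the barrier, counted from the separated molecules, by 1.5 kcal/mol. Going from the gas phase to the SMD (solvation model based on density) continuum model of acetonitrile at B3LYP-D3(BJ)/def2-SVP, in electronic energy, raises the barrier, counted from the separated molecules, by 2.1 kcal/mol.

Reaching the saddle point requires each partner to deform from its relaxed shape. The electronic distortion energy of partner B at B3LYP-D3(BJ)/def2-SVP in the gas phase, 6.0 kcal/mol, is smaller than that of partner A, 10.2 kcal/mol. Opposite these two costs stands an electronic interaction energy of -12.8 kcal/mol between the two distorted partners at the transition state at B3LYP-D3(BJ)/def2-SVP in the gas phase. Two orbital gaps connect the partners. The gap from the HOMO of partner B to the LUMO of partner A at B3LYP-D3(BJ)/def2-SVP, 5.7 eV, is smaller than the gap from the HOMO of partner A to the LUMO of partner B at B3LYP-D3(BJ)/def2-SVP, 7.3 eV.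

The geometry of the saddle point is the next question. This structure has a single imaginary frequency of 290i cm-1. C7-C4 makes up 57% of the stretching of the two forming bonds in the imaginary mode, and N3-C2 makes up 43% of the stretching of the two forming bonds in the imaginary mode. The optimised saddle point has C7-C4 measuring 2.35 Å at the transition state, which compares with C7-C4 measuring 1.42 Å at the product end of the path. The blind forecast of 2.25 Å for C7-C4 at the transition state came out 0.10 Å too short, which counts as a hit. The second forming bond appears in the same structure with N3-C2 measuring 2.48 Å, which compares with N3-C2 measuring 1.37 Å at the product end of the path. The blind forecast of 2.45 Å for N3-C2 at the transition state came out 0.03 Å too short, which counts as a hit.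

Lengths give one measure of progress, and electron sharing gives another. Here by bond order is meant the Wiberg bond order in the IAO basis, by charge the IAO charge, at B3LYP-D3(BJ)/def2-SVP. The bond order of C7-C4 at the transition state, 0.21, and that of N3-C2, 0.17, are about the same. Elsewhere in the ring stand an N6-N3 bond order of 1.54 at the transition state, a C7-N6 bond order of 2.02 and a C4-C2 bond order of 2.57. C7-C4 has made 16% of its change in bond order, and N3-C2 has made 13% of its change in bond order. C7-C4 and N3-C2 are about equally far along at the transition state, and on average the two forming bonds stand at 15% of their change in bond order at the transition state. As to the position of the transition state on the path, the blind forecast that the transition state would be early holds: this is an early transition state.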